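Which atoms change their bonds in this step, and how far does its barrier depend on the calculation behind it?

Let us start from the drawing: `COC(OC)[C@@H:2](C)/[CH:3]=[CH:6]\[CH:9]=[CH2:1]>>COC(OC)/[C:2](C)=[CH:3]/[CH:6]=[CH:9]\[CH3:1]`. As drawn, from left to right, this step is a [1,5]-sigmatropic hydrogen shift.

Look at C2 in the reactant. It is a saturated carbon with four different groups on it: the hydrogen H2, a methyl group, a dimethoxymethyl group and the chain that begins at C3. The drawing gives this stereocentre a defined configuration. The carbon of the dimethoxymethyl group carries two methoxy groups and one hydrogen, and it is joined directly to C2. Next to C2 runs a chain of four carbons: C3, C6, C9 and C1. C3 and C6 each carry one hydrogen and share a double bond, with C2 and C9 cis across it. C9 carries one hydrogen and shares a double bond with C1, a methylene end with two hydrogens. The reactant is an open-chain conjugated diene with the saturated carbon C2 attached at one end.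

Now for the changes, six bonds in all. H2 is the one atom that changes its partner: the H2-C2 bond breaks and the H2-C1 bond forms. C2-C3 rises to a double bond, and C6-C9 rises to a double bond. C3-C6 drops to a single bond, and C9-C1 drops to a single bond.

In the product, `[CH3:1]/[CH:9]=[CH:6]\[CH:3]=[C:2](/C)C(OC)OC`, C2 is a carbon of a new double bond and bears the methyl and dimethoxymethyl groups, with the methyl group cis to C6. The new double bond at C6 and C9 has C3 and C1 cis across it, and C1 is now a methyl group that holds the former H2.

Both barriers are electronic energies in the gas phase, counted from the reactant at its lowest located minimum, on geometries from B3LYP-D3(BJ)/def2-SVP. From B3LYP-D3(BJ)/def2-SVP to B3LYP-D3(BJ)/def2-TZVP this step's barrier goes from 34.2 kcal/mol to 35.8 kcal/mol: by +1.6 kcal/mol. The class's own record, 502 steps computed alike: a median move of +1.4 kcal/mol, eight of ten from +0.7 kcal/mol to +1.9 kcal/mol: this step lies inside that span. In eight of ten or more of these steps the class's median, added to the barrier at B3LYP-D3(BJ)/def2-SVP, gave the barrier at B3LYP-D3(BJ)/def2-TZVP to within 0.7 kcal/mol: on a next step of the class computed alike allow for that much. For this step the sum is 35.6 kcal/mol and the barrier at B3LYP-D3(BJ)/def2-TZVP 35.8 kcal/mol: 0.2 kcal/mol apart, within the allowance.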